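`c1coc(/[CH:2]=[CH:1]/[CH:3]=[CH2:5])c1.CO/[CH:4]=[CH:6]/C#N`

The ring in which the bonds change holds six atoms at the saddle point, C5, C3, C1, C2, C6 and C4, and they come from the two molecules of `c1coc(/[CH:2]=[CH:1]/[CH:3]=[CH2:5])c1.CO/[CH:4]=[CH:6]/C#N>>CO[C@H:4]1[CH2:5][CH:3]=[CH:1][C@@H:2](c2ccco2)[C@@H:6]1C#N`. In the first molecule, `[CH2:5]=[CH:3]/[CH:1]=[CH:2]/c1ccco1`, C5 and C3 share a double bond, C1 and C2 share a second one, a single bond joins C3 to C1, and C2 carries the furan ring. In the second molecule, `CO/[CH:4]=[CH:6]/C#N`, C4 and C6 share a double bond; C4 carries the methoxy group and C6 the cyano group. Two bonds form, C5-C4 and C2-C6. C3-C1 rises to a double bond, and C5-C3, C1-C2 and C4-C6 each drop to a single bond. As drawn, from left to right, this step is a Diels-Alder reaction. With the cyano group as the reference group, this saddle point is exo. It was located at B3LYP-D3(BJ)/def2-SVP in gas phase, and the minima on both sides were optimised at that level too. Every other level named here is a single point on those structures. What does a change of level do to the barrier of this one saddle point? How high does the barrier stand at each level, and what becomes of the reaction energy? Unless something else is named, an energy here is an electronic energy at B3LYP-D3(BJ)/def2-SVP in the gas phase and a barrier is counted from the separated molecules.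

The shifts come before the barriers, each taken from the level of the geometry. The first single point keeps the basis set of that level. With B3LYP-D3(BJ)/def2-SVP as the reference, B3LYP/def2-SVP//B3LYP-D3(BJ)/def2-SVP gives a barrier, counted from the separated molecules, that is 11.0 kcal/mol higher, in electronic energy in the gas phase. The second single point changes both functional and basis set. With B3LYP-D3(BJ)/def2-SVP as the reference, M06-2X/def2-TZVP//B3LYP-D3(BJ)/def2-SVP gives a barrier, counted from the separated molecules, that is 6.2 kcal/mol higher, in electronic energy in the gas phase.

The barriers come next, and with them a further single point that keeps the functional of the geometry's level and changes its basis set. One set of structures, the saddle point and the minima on both sides as optimised at B3LYP-D3(BJ)/def2-SVP, gives a barrier in electronic energy above the separated molecules in the gas phase of 17.3 kcal/mol at B3LYP-D3(BJ)/def2-SVP, 28.3 kcal/mol at B3LYP/def2-SVP, 16.3 kcal/mol at B3LYP-D3(BJ)/6-31G(d) and 23.5 kcal/mol at M06-2X/def2-TZVP.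

The reaction energy compares the relaxed product with the relaxed reactants. The reference entry is a -29.5 kcal/mol reaction energy in electronic energy between the separate, relaxed molecules of the two sides at B3LYP-D3(BJ)/def2-SVP in the gas phase. The first single point gives a -20.1 kcal/mol reaction energy in electronic energy between the separate, relaxed molecules of the two sides at B3LYP/def2-SVP//B3LYP-D3(BJ)/def2-SVP in the gas phase. The basis-set change gives a -29.8 kcal/mol reaction energy in electronic energy between the separate, relaxed molecules of the two sides at B3LYP-D3(BJ)/6-31G(d)//B3LYP-D3(BJ)/def2-SVP in the gas phase. The remaining entry is a -31.4 kcal/mol reaction energy in electronic energy between the separate, relaxed molecules of the two sides at M06-2X/def2-TZVP//B3LYP-D3(BJ)/def2-SVP in the gas phase.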